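In `O=c1o[cH:1][cH:9][cH:7][c:2]1C(F)(F)F.O=[N+]([O-])c1ccc([C:6]#[CH:3])cc1>>O=C1O[C@H:1]2[CH:9]=[CH:7][C@:2]1(C(F)(F)F)[C:6](c1ccc([N+](=O)[O-])cc1)=[CH:3]2` the bonds to be made are C2-C6 and C1-C3, and none has to be broken. As drawn, from left to right, this step is a Diels-Alder reaction of a 2-pyrone with an alkyne. The pyrone ring has six members: a ring oxygen, a carbonyl carbon and the four carbons C1, C9, C7 and C2 in an unbroken run. C1 is bonded to the ring oxygen and bears a hydrogen. C2 is bonded to the carbonyl carbon and bears a trifluoromethyl group. C9 and C7 each bear a hydrogen and lie between these two ends. As drawn, the ring has double bonds at C9-C1 and C2-C7, joined by the single bond C7-C9. In the alkyne, C6-C3 is the triple bond: C6 bears a phenyl ring with a nitro group at the para position, and C3 bears a hydrogen. C2 joins C6, and C1 joins C3. The carbon bearing the trifluoromethyl group thus meets the carbon bearing the aryl ring, and the carbon attached to the ring oxygen meets the alkyne carbon bearing hydrogen. In the same step C9-C1 drops to a single bond, C2-C7 drops to a single bond, C7-C9 rises to a double bond, and C6-C3 becomes a double bond. The product holds a new six-membered carbocycle, with C1 and C2 as bridgeheads spanned by the ester link. C1 now bears C3 in addition to its hydrogen and the ring oxygen, and C2 bears C6 in addition to the trifluoromethyl group and the carbonyl carbon. Barriers from the separated molecules, in electronic energy, in the gas phase, on geometries optimised at B3LYP-D3(BJ)/def2-SVP. At B3LYP-D3(BJ)/def2-SVP this step's barrier is 15.3 kcal/mol, at B3LYP-D3(BJ)/def2-TZVP 20.0 kcal/mol: a move by +4.7 kcal/mol. Eight of ten of the 77 steps of its class computed alike show a move between +3.1 kcal/mol and +4.6 kcal/mol, with a median of +3.7 kcal/mol: this step lies over the upper end of that span. Add the class's median to a barrier at B3LYP-D3(BJ)/def2-SVP: in eight of ten or more of these steps the sum lay within 0.9 kcal/mol of the barrier at B3LYP-D3(BJ)/def2-TZVP; on a next step of the class allow for as much. For this step the sum is 19.0 kcal/mol and the barrier at B3LYP-D3(BJ)/def2-TZVP 20.0 kcal/mol: 1.0 kcal/mol apart, outside the allowance; without the median added the miss is 4.7 kcal/mol; this step is itself among the 77 steps counted.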